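`COc1cccc([C:4](=O)[O:6]/[CH:9]=[CH:1]\[CH:8]=[N:3]\C)c1`

N3-C4 has to form and O6-C4 has to break: the carbonyl carbon C4 leaves the oxygen O6 and ends up on the nitrogen N3, at the other end of the chain. Between those two atoms run three carbons, C8, C1 and C9, and their bonds have to be rewritten as well: N3-C8 drops to a single bond, C8-C1 rises to a double bond, C1-C9 drops to a single bond and C9-O6 rises to a double bond. Written out for the 3-methoxyphenyl member, the whole change is `COc1cccc([C:4](=O)[O:6]/[CH:9]=[CH:1]\[CH:8]=[N:3]\C)c1>>COc1cccc([C:4](=O)[N:3](C)/[CH:8]=[CH:1]\[CH:9]=[O:6])c1`. N3 carries a methyl group throughout, and the product has an amide at N3 and an aldehyde end at C9.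

What varies from member to member is the aryl ring joined directly to C4, and that ring lies outside the chain. The four reactants are `C/[N:3]=[CH:8]/[CH:1]=[CH:9]\[O:6][C:4](=O)c1cccc(OC)c1`, `C/[N:3]=[CH:8]/[CH:1]=[CH:9]\[O:6][C:4](=O)c1ccc([N+](=O)[O-])cc1`, `C/[N:3]=[CH:8]/[CH:1]=[CH:9]\[O:6][C:4](=O)c1ccc(OC)cc1` and `C/[N:3]=[CH:8]/[CH:1]=[CH:9]\[O:6][C:4](=O)c1ccc(C(F)(F)F)cc1`. The 4-nitrophenyl, 4-methoxyphenyl and 4-(trifluoromethyl)phenyl members carry their group para to the ring carbon bonded to C4, and the 3-methoxyphenyl member carries its methoxy group meta to that carbon. The 3-methoxyphenyl and 4-methoxyphenyl members share a group and differ in its place; the three para-substituted members share a place and differ in the group.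

Two things have to be known. Does a group on that ring alter the height of the barrier at all? If it does, which other quantity changes from member to member along with it?

Any answer in numbers rests on one convention: barriers are counted from the reactant at its lowest located minimum; unless something else is named they are given in electronic energy, in the gas phase, at ωB97M-V/def2-TZVP//B3LYP-D3(BJ)/def2-SVP. Take the 3-methoxyphenyl member beside the 4-nitrophenyl member: the barrier in electronic energy above the reactant at its lowest located minimum at ωB97M-V/def2-TZVP//B3LYP-D3(BJ)/def2-SVP in the gas phase for the 3-methoxyphenyl member, 13.4 kcal/mol, and that for the 4-nitrophenyl member, 12.7 kcal/mol, are about the same. Then the remaining pair: the barrier in electronic energy above the reactant at its lowest located minimum at ωB97M-V/def2-TZVP//B3LYP-D3(BJ)/def2-SVP in the gas phase for the 4-methoxyphenyl member, 13.9 kcal/mol, and that for the 4-(trifluoromethyl)phenyl member, 13.4 kcal/mol, are about the same. Across all four members, the series spans a range of 1.2 kcal/mol between the lowest and the highest value of the barrier in electronic energy above the reactant at its lowest located minimum at ωB97M-V/def2-TZVP//B3LYP-D3(BJ)/def2-SVP in the gas phase in the series.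

The height of a barrier is one number per member; the energy of the product against the reactant is another, and it has to be examined separately. The calculation finds a reaction energy for the 3-methoxyphenyl member of -4.0 kcal/mol in electronic energy between the separate, relaxed molecules of the two sides at ωB97M-V/def2-TZVP//B3LYP-D3(BJ)/def2-SVP in the gas phase. Beside that stands a reaction energy for the 4-nitrophenyl member of -3.6 kcal/mol in electronic energy between the separate, relaxed molecules of the two sides at ωB97M-V/def2-TZVP//B3LYP-D3(BJ)/def2-SVP in the gas phase. Next comes a reaction energy for the 4-methoxyphenyl member of -4.9 kcal/mol in electronic energy between the separate, relaxed molecules of the two sides at ωB97M-V/def2-TZVP//B3LYP-D3(BJ)/def2-SVP in the gas phase. The remaining member has a reaction energy for the 4-(trifluoromethyl)phenyl member of -3.5 kcal/mol in electronic energy between the separate, relaxed molecules of the two sides at ωB97M-V/def2-TZVP//B3LYP-D3(BJ)/def2-SVP in the gas phase.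

From here on the transition state itself is the subject, and its bonds and atoms need definitions: by bond order is meant the Wiberg bond order in the IAO basis, by charge the IAO charge, at B3LYP-D3(BJ)/def2-SVP. What is the distance between the two atoms of the new bond? The optimised structures have N3-C4 at 1.83 Å at the transition state of the 3-methoxyphenyl member and N3-C4 at 1.84 Å at the transition state of the 4-nitrophenyl member. The other two show N3-C4 at 1.83 Å at the transition state of the 4-methoxyphenyl member and N3-C4 at 1.84 Å at the transition state of the 4-(trifluoromethyl)phenyl member.

A distance says where two atoms stand; it leaves open how much bonding lies between them. How far has the new bond come in each member? On the forming side, N3-C4 stands at 45% of its change in bond order at the transition state of the 3-methoxyphenyl member, and N3-C4 stands at 43% of its change in bond order at the transition state of the 4-nitrophenyl member. For the same bond, N3-C4 stands at 47% of its change in bond order at the transition state of the 4-methoxyphenyl member, and N3-C4 stands at 44% of its change in bond order at the transition state of the 4-(trifluoromethyl)phenyl member. And what of the bond that has to go? On the breaking side, O6-C4 stands at 29% of its change in bond order at the transition state of the 3-methoxyphenyl member, and O6-C4 stands at 28% of its change in bond order at the transition state of the 4-nitrophenyl member. For that bond again, O6-C4 stands at 31% of its change in bond order at the transition state of the 4-methoxyphenyl member, and O6-C4 stands at 28% of its change in bond order at the transition state of the 4-(trifluoromethyl)phenyl member.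

Does the charge on the oxygen that gives up C4 differ between the members? In the calculation, the structures carry O6 with a charge of -0.34 e at the transition state of the 3-methoxyphenyl member and O6 with a charge of -0.34 e at the transition state of the 4-nitrophenyl member. The other two carry O6 with a charge of -0.35 e at the transition state of the 4-methoxyphenyl member and O6 with a charge of -0.34 e at the transition state of the 4-(trifluoromethyl)phenyl member.

One question remains: where on the path from reactant to product does the saddle point lie? The transition state is early in all four members.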